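`Fc1ccccc1[C:1]#[N+:4][S-:8].CC(C)(C)[C:2]#[CH:6]`

Two bonds have to be made in this step, C1-C2 and S8-C6, and the drawing marks none for breaking: `Fc1ccccc1[C:1]#[N+:4][S-:8].CC(C)(C)[C:2]#[CH:6]>>CC(C)(C)[c:2]1[c:1](-c2ccccc2F)[n:4][s:8][cH:6]1`. As drawn, from left to right, this step is a 1,3-dipolar cycloaddition of a nitrile sulfide to an alkyne.

On the left, the nitrile sulfide `Fc1ccccc1[C:1]#[N+:4][S-:8]` is a chain of three atoms, C1, N4 and S8: C1 is joined to N4 by a triple bond and carries the fluorinated benzene ring, N4 bears the formal positive charge, and S8, at the terminus, bears the formal negative charge. The alkyne `CC(C)(C)[C:2]#[CH:6]` has its triple bond between C2 and C6: C2 carries the tert-butyl group and C6 carries a hydrogen. Each new bond joins one end of the nitrile sulfide to one end of the alkyne: C1 to C2, S8 to C6.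

On the right, the product `CC(C)(C)[c:2]1[cH:6][s:8][n:4][c:1]1-c1ccccc1F` holds a five-membered ring. Its ring atoms run C1, N4, S8, C6, C2 and back to C1. The tert-butyl group stays on C2, the fluorinated benzene ring stays on C1, and C6 keeps its hydrogen. The former triple bonds C1-N4 and C2-C6 now stand in that ring.

The drawing settles which atoms end up bonded; it leaves open how the two new bonds develop along the path and where the energy maximum falls. Bond orders are Wiberg bond orders in the IAO basis. Throughout, energies are given in electronic energy at B3LYP-D3(BJ)/def2-SVP in the gas phase, unless something else is named, and a barrier is counted from the complex of the two partners.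

The atoms to watch are the two pairs, C1 with C2 and S8 with C6. 2% into the stretch of the path in which the bonds change, the electronic energy at B3LYP-D3(BJ)/def2-SVP in the gas phase stands at 15.2 kcal/mol above the complex of the two partners; C1-C2 is 2.77 Å long (bond order 0.06), S8-C6 is 2.80 Å long (0.09).

Where does the transition state lie? The transition state comes at 26% of the stretch of the path in which the bonds change. Judged by how far the bond changes have come, the transition state is early.

How high does the transition state stand? The calculation arrives at a barrier in electronic energy above the complex of the two partners at B3LYP-D3(BJ)/def2-SVP in the gas phase that comes to 19.8 kcal/mol. Beside it stands a barrier in electronic energy above the complex of the two partners at ωB97M-V/def2-TZVP//B3LYP-D3(BJ)/def2-SVP in the gas phase that comes to 22.2 kcal/mol.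

Do S8-C6 and C1-C2 change together or one after the other? Along the path S8-C6 and C1-C2 change together. Along the path the bonds change in one stage.

Which of S8-C6 and C1-C2 has come further at the transition state? At the transition state, S8-C6 and C1-C2 are about equally far along.

Where along the stretch is each bond half changed? S8-C6 is half changed at 47% of the stretch of the path in which the bonds change, and C1-C2 is half changed at 51% of that stretch.

The pairs C1 with C2 and S8 with C6 are the ones to read once more. 26% into the stretch of the path in which the bonds change, the electronic energy at B3LYP-D3(BJ)/def2-SVP in the gas phase stands at 19.8 kcal/mol above the complex of the two partners; C1-C2 is 2.46 Å long (bond order 0.22), S8-C6 is 2.58 Å long (0.28). At 26% of that stretch the path is not yet at its end: the energy there lies 86.6 kcal/mol above the minimum at the product end of the path. The calculation gives a reaction energy in electronic energy between the minima at the two ends of the path at B3LYP-D3(BJ)/def2-SVP in the gas phase that comes to -66.8 kcal/mol. With the geometries unchanged, a better level, ωB97M-V/def2-TZVP, gives this step a reaction energy of -76.4 kcal/mol.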